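Let us write the step on the board: `N#C[CH2:7][S:5]c1c(C#N)c2CCCCc2c(-n2nc(cc2C)C)n1.c1c2C([N:9](C(=O)c2ccc1)[O:4])=O>>[CH:7]([S:5]c1nc(-n2nc(cc2C)C)c2CCCCc2c1C#N)C#N.[OH:4][N:9]1C(c2c(C1=O)cccc2)=O`. The forecaster had the structures, the changing bonds, the method and what was asked, but no number.

The forecaster pictured the oxygen radical taking one of the two hydrogens off the methylene carbon C7. It expected that hydrogen to move nearly in line between C7 and O4. The forecaster reasoned that the sulfur on one side and the cyano group on the other would both stabilise the radical left on C7. That should make the carbon-hydrogen bond slightly weaker than the oxygen-hydrogen bond formed in the hydroxy imide. The forecaster concluded that the step should be mildly exothermic.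

Then the forecaster argued that polar effects would pull the other way. It reasoned that an electrophilic oxyl radical would prefer a hydridic hydrogen and that the cyano group would make this one electron-poor. It thought the sulfur would donate less because it would be attached to an electron-deficient ring bearing a further cyano group. Polar help at the saddle point should thus be weak. The radical stabilisation should also be only partly expressed there, since C7 would have to begin planarising while its bond to hydrogen was only partly broken.

The forecaster reasoned that a tight and ordered transition state would lose some soft motion between the partners, which would add to the electronic barrier in free energy. For the geometry it expected a transition state close to symmetric and slightly early. The forecaster reasoned that an oxygen-hydrogen bond would be intrinsically shorter than a carbon-hydrogen bond, so that C7-H7 should be stretched beyond H7-O4.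

Now we uncover the calculation. The drawing shows a hydrogen atom transfer to the phthalimide N-oxyl radical. The source of both geometries and energies is OrbMol v2, a neural network potential. The potential stands in for ωB97M-V with def2-TZVPD. A small network taught on like steps at the potential's target DFT level adjusted the electronic energies and left the geometries unchanged. The measure is gas-phase free energy (low modes treated after Grimme, at 298 K and 1 atm), from the complex of both partners.

How high is the climb? We write down a barrier of 17.5 kcal/mol. The blind guess of 13.0 kcal/mol for the barrier was 4.5 kcal/mol too low. Beside it on the board goes an energy change of 5.0 kcal/mol, from one end of the path to the other, with the products still together as one complex. The guess of a mildly exothermic step did not hold at this level, where the free energy rises from complex to complex. The start is one located arrangement of the partners, in one conformer, which need not be the lowest.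

Let us stay for a moment with the heavy atoms around the moving hydrogen. On the substrate side the three pictures give S5-C7 measuring 1.82 Å at the reactant end of the path, S5-C7 measuring 1.74 Å at the transition state and S5-C7 measuring 1.70 Å at the path's product end. On the oxyl side we have N9-O4 at 1.25 Å at the reactant end of the path, N9-O4 measuring 1.31 Å in the transition structure and N9-O4 measuring 1.36 Å at the path's end.

Now the hydrogen itself. The reactant has C7-H7 of length 1.09 Å at the path's reactant end, and the saddle point has a C7-H7 distance of 1.35 Å in the transition state. The forecast of 1.29 Å for C7-H7 turned out 0.06 Å too short. Its bond to oxygen appears in the product with H7-O4 of length 0.97 Å at the path's product end, and the saddle point has H7-O4 of length 1.20 Å in the transition structure. The forecast of 1.24 Å for H7-O4 proved 0.04 Å too long. Thermal terms were taken from the potential without the correction.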